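Which bonds between the labelled atoms have to be made and broken in `CC(C)[C:1](C)=[C:9]=O.FC(F)[CH:6]=[O:7]>>CC(C)[C@:1]1(C)[C:9](=O)[O:7][C@@H:6]1C(F)F`, and what barrier does the calculation give for this step? The step drawn here, read from left to right, is a [2+2] cycloaddition of a ketene with a carbonyl compound to a beta-lactone. Two bonds have to be made, C1-C6 and C9-O7. No bond has to be broken outright. C1-C9 drops to a single bond, and C6-O7 drops to a single bond.

One molecule is the ketene. Its C1 carries a methyl group and an isopropyl group, the latter attached through its central carbon, and C1 bears no hydrogen. C1 is double-bonded to C9. Beyond C1, the only partner of C9 is an unlabelled oxygen, to which it is also double-bonded, so C9 stands between two double bonds. That carbon-oxygen double bond is present on both sides of the arrow.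

The other molecule is difluoroacetaldehyde. Its C6 carries one hydrogen and a difluoromethyl group, and it is double-bonded to O7, which has no other partner. Both fluorines stand on the carbon attached to C6, and neither stands on a reacting atom. Both molecules are neutral, with no formal charge on any atom as drawn, and all their atoms stay in the single product.

What is new in the product is a four-membered ring of C1, C9, O7 and C6. In this ring C1 bears the methyl and isopropyl groups, C6 bears the hydrogen and the difluoromethyl group, and C9 bears its unlabelled oxygen outside the ring. C1 and C6 are stereocentres as drawn.

Both barriers are electronic energies in the gas phase, counted from the separated molecules, on geometries from B3LYP-D3(BJ)/def2-SVP. +4.2 kcal/mol: by so much this step's barrier moves from B3LYP-D3(BJ)/def2-SVP, 19.7 kcal/mol, to B3LYP-D3(BJ)/def2-TZVP, 23.9 kcal/mol. Eight of ten of the 357 steps of its class computed alike show a move between +2.2 kcal/mol and +4.1 kcal/mol, with a median of +3.0 kcal/mol: this step lies over the upper end of that span. A next step of this class computed alike: its barrier at B3LYP-D3(BJ)/def2-SVP plus the class's median, give or take 1.1 kcal/mol, is what to expect at B3LYP-D3(BJ)/def2-TZVP: it held in eight of ten or more of these steps. Tried on this step: 22.7 kcal/mol expected, 23.9 kcal/mol found at B3LYP-D3(BJ)/def2-TZVP: off by 1.2 kcal/mol, outside the allowance.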